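In `CC[C:5](C(=O)OC)=[N+:2]=[N-:4].FC(F)(F)[C:9]#[CH:8]>>CC[C@:5]1(C(=O)OC)[N:2]=[N:4][C:9](C(F)(F)F)=[CH:8]1` the bonds to be made are C5-C8 and N4-C9, and no bond breaks outright; every atom of the two reactants stands in the product. The step drawn here, read from left to right, is a 1,3-dipolar cycloaddition of a diazo compound to an alkyne. The diazo compound, `CC[C:5](=[N+:2]=[N-:4])C(=O)OC`, carries its diazo group on C5, and the chain of the three atoms C5, N2 and N4 is the part that reacts. As drawn, C5 is doubly bonded to N2 and N2 is doubly bonded to N4, with the formal positive charge on N2 and the formal negative charge on the terminal N4. Besides N2, C5 bears two substituents: an ethyl group and a methyl ester group, joined through the carbonyl carbon of the ester. The partner, `[CH:8]#[C:9]C(F)(F)F`, is a terminal alkyne with the triple bond C8-C9. C8 bears a hydrogen atom, and C9 bears a trifluoromethyl group. The labels say which end meets which: C5, the carbon of the diazo group, is joined to C8, the carbon with the hydrogen atom, and the terminal nitrogen N4 is joined to C9, the carbon with the trifluoromethyl group. C5-N2 drops to a single bond. C8-C9 is triple in the reactant and double in the product, and N2-N4 is drawn as a double bond on both sides. The product, `CC[C@@:5]1(C(=O)OC)[CH:8]=[C:9](C(F)(F)F)[N:4]=[N:2]1`, is a neutral ring of five atoms, C5, N2, N4, C9 and C8, in which both formal charges are gone. C5 now bears four different substituents, the ethyl group, the ester group, N2 and C8, and is drawn as a stereocentre. Counted from the separated molecules: electronic energies, gas phase, geometries from B3LYP-D3(BJ)/def2-SVP throughout. At B3LYP-D3(BJ)/def2-SVP this step's barrier is 9.4 kcal/mol, at ωB97M-V/def2-TZVP 12.5 kcal/mol: a move by +3.1 kcal/mol. The 226 steps of its class computed alike show +3.7 kcal/mol in the median for that change, eight of ten between +2.8 kcal/mol and +6.4 kcal/mol: this step lies inside that span. A next step of this class computed alike: its barrier at B3LYP-D3(BJ)/def2-SVP plus the class's median, give or take 2.7 kcal/mol, is what to expect at ωB97M-V/def2-TZVP: it held in eight of ten or more of these steps. This step's own sum, 13.1 kcal/mol, misses its barrier at ωB97M-V/def2-TZVP by 0.6 kcal/mol: within the allowance.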